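I begin with what the forecaster could see: the drawn structures and the two bonds that change. It saw no number of the calculation. I write the step down: `c1ccccc1-n1nc(c([c:4]1[Cl:8])C=C1C(=O)OC(C)(OC1=O)C)C.c1cc[n-:6]n1>>c1(ccccc1)-n1[c:4](-[n:6]2nccc2)c(C=C2C(=O)OC(OC2=O)(C)C)c(n1)C.[Cl-:8]`. In kind, the step is an attack by an anion on an aromatic carbon that bears a halogen. I read the labels. C4 bears Cl8 in the substrate. N6 carries the negative charge in the pyrazolide. C4-N6 forms. C4-Cl8 breaks.

Now the forecast, one step at a time. The forecaster reasoned that the ring alone would be a poor electrophile. Attack at C4 should push charge through the neighbouring ring carbon and the exocyclic vinyl unit. That charge should land on the carbon between the two carbonyl groups. The forecaster thought it would be very well stabilised there. C4 should therefore be quite electrophilic. The forecaster reasoned that the ring nitrogen bearing the phenyl group would also withdraw from C4. The pyrazolide was thought to be fairly weak but reactive. Chloride should be a good leaving group.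

Then the shape. The forecaster expected one transition state with adduct-like character. The bond to N6 should be largely formed there. The bond to Cl8 should be stretched only moderately.

Then the height. The forecaster reasoned that the anion and the substrate would be strongly bound before attack. Some of the attraction would be spent at that stage. The free energy should then have to rise to reach the tetrahedral carbon. Charge delocalisation should offset much of that cost. The forecaster concluded with one figure for the barrier and one length for each changing bond.

I turn to the calculation and fix the terms: the measure is gas-phase free energy (Grimme's treatment of low modes, at 298 K and 1 atm), from the complex of both partners. A neural network potential named OrbMol v2 supplied both energies and geometries.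

How high is the step? I get a barrier of 7.8 kcal/mol. The blind forecast of 9.0 kcal/mol for the barrier lies 1.2 kcal/mol over the calculated value. The start is one located arrangement of the partners, in one conformer, which need not be the lowest.

Now the bonds, and a word on terms. GFN2-xTB supplied charges and Wiberg bond orders. The optimised structure has a C4-N6 bond order of 0.28 at the saddle point and a C4-Cl8 bond order of 0.97.

What about the lengths? I take the forming bond and write down C4-N6 measuring 1.40 Å at the product end, then C4-N6 measuring 2.15 Å in the transition structure. The guess of 1.85 Å for C4-N6 is 0.30 Å shorter than the calculated value. I commit to the breaking bond next, with C4-Cl8 at 1.70 Å at the path's start and C4-Cl8 measuring 1.73 Å in the transition structure. The guess of 2.05 Å for C4-Cl8 is 0.32 Å longer than the calculated value. The potential mimics ωB97M-V/def2-TZVPD. The energy of the saddle point was lowered by three tenths of a kcal/mol, to match DFT on steps of this kind.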